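Question: along what path do the two partners of the reaction `C[N+:1](=[CH2:8])[N-:9]C(=O)C(F)(F)F.COC[CH:6]=[CH2:3]>>COC[C@H:6]1[N:9](C(=O)C(F)(F)F)[N:1](C)[CH2:8][CH2:3]1` combine, and how high is its barrier?

Answer: two bonds have to be made: C8-C3 forms and N9-C6 forms. Two drawn double bonds give way to single ones: C8-N1 drops to a single bond, and C3-C6 drops to a single bond. One partner is `C[N+:1](=[CH2:8])[N-:9]C(=O)C(F)(F)F`. N1 bears a methyl group and the formal positive charge, and it is double-bonded to the methylene carbon C8. N1 is also bonded to N9, which bears the formal negative charge and the trifluoroacetyl group. The other partner is `COC[CH:6]=[CH2:3]`. Its double bond joins the terminal carbon C3 to C6, and C6 bears the methoxymethyl group. The product is `COC[C@H:6]1[N:9](C(=O)C(F)(F)F)[N:1](C)[CH2:8][CH2:3]1`. It has a five-membered ring. Going round that ring one meets N1, C8, C3, C6 and N9 in turn. The methyl group stays on N1, the trifluoroacetyl group stays on N9, and the methoxymethyl group stays on C6, which is now a stereocentre. In the drawn ring C8 is bonded to N1 and C3, and C3 is bonded to C8 and C6.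

The step drawn here, read from left to right, is a 1,3-dipolar cycloaddition of an azomethine imine to an alkene.

The calculation follows the endo transition state, with methoxymethyl as the reference group on the alkene. The bond orders are of Wiberg's kind, in the IAO basis and the charges are IAO charges. Unless something else is named, barriers are counted from the complex of the two partners and given in electronic energy, in the gas phase, at B3LYP-D3(BJ)/def2-SVP.

The pairs to watch along the path are C8 with C3 and N9 with C6. 2% into the stretch of the path in which the bonds change, the electronic energy at B3LYP-D3(BJ)/def2-SVP in the gas phase stands at 3.2 kcal/mol above the complex of the two partners; C8-C3 is 2.78 Å long (bond order 0.06), N9-C6 is 2.73 Å long (0.05).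

Where on this path does the transition state lie? The transition state comes at 41% of the stretch of the path in which the bonds change.

How high does that saddle point stand? The calculation assigns it a barrier of 9.4 kcal/mol at B3LYP-D3(BJ)/def2-SVP in the gas phase, in electronic energy, above the complex of the two partners, beside a barrier of 13.2 kcal/mol at ωB97M-V/def2-TZVP//B3LYP-D3(BJ)/def2-SVP in the gas phase, in electronic energy, above the complex of the two partners.

How long are C8-C3 and N9-C6 at that saddle point? 41% into the stretch of the path in which the bonds change, the electronic energy at B3LYP-D3(BJ)/def2-SVP in the gas phase stands at 9.4 kcal/mol above the complex of the two partners; C8-C3 is 2.14 Å long (bond order 0.40), N9-C6 is 2.38 Å long (0.23).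

How far have the two forming bonds come there, taken over both? The two forming bonds have made 32% of their change in bond order at the transition state, on average: by that measure (under 40% early, over 60% late) it is early; where it lies on the way, in per cent of the stretch, is another measure. The path has a single stage.

Beyond the barrier, look once more at C8 with C3 and N9 with C6. 99% into the stretch of the path in which the bonds change, the electronic energy at B3LYP-D3(BJ)/def2-SVP in the gas phase stands at 26.8 kcal/mol below the complex of the two partners; C8-C3 is 1.54 Å long (bond order 0.98), N9-C6 is 1.66 Å long (0.85). At 99% of that stretch the path is not yet at its end: the energy there lies 9.1 kcal/mol above the minimum at the product end of the path. The calculation gives the step a reaction energy of -35.9 kcal/mol at B3LYP-D3(BJ)/def2-SVP in the gas phase, in electronic energy, between the minima at the two ends of the path.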